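Seeing a five-membered ring fall into two fragments with nothing new being made, the forecaster thought at once of a cycloaddition running backwards. The starting material is `C=[C:2]1[C:1]([NH2:3])=[N:5][C:4](=O)[NH:7]1`. It is a ring of five atoms that carries an exocyclic methylene group on C2, an amino group N3 on C1 and a carbonyl oxygen on C4. As drawn, two ring bonds go in the same step: C1-C2 breaks and N7-C4 breaks. C2 and N7 leave as one fragment, `C=[C:2]=[NH:7]`, still carrying the methylene group. C1, N5 and C4 stay joined in the other fragment, `O=[C:4]=[N:5][C-:1]=[NH2+:3]`, which is drawn with a formal negative charge on C1 and a formal positive charge on N3.

The forecaster reasoned that the substituents would help the cleavage along. It thought that the amino group should feed its lone pair toward C1 as charge gathers there. It thought as well that the carbonyl group on C4 should slip into a cumulated unit as N7 departs, and that the methylene group should let C2 become the central carbon of a cumulene. Even so, the forecaster judged both fragments to be costly species, cumulated or charge-separated, and it expected a strongly uphill step. From that the forecaster inferred that the transition state would lie close to the products, with both breaking bonds stretched a long way. Of the two, C1-C2 was expected to be the longer and the more advanced, since the forecaster pictured it cleaving so as to leave charge on C1. The forecaster thought that N7-C4 would be stretched too, but somewhat less. For the barrier it expected a high value, of the kind it associated with ring cleavages that deliver a high-energy dipole.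

Now to the optimised structures, beginning with the geometry. In the starting ring the calculation has C1-C2 at 1.50 Å at the reactant end of the path and N7-C4 at 1.42 Å. The saddle point carries a single imaginary frequency of 222i cm-1, and five of the six labelled atoms form a ring there, with N3 hanging outside it. The carbon-carbon bond comes out with C1-C2 at 2.39 Å at the transition state. On that distance, the forecast of 2.25 Å for C1-C2 is 0.14 Å shorter than the calculated value and counts as a hit. The other ring bond is found with N7-C4 at 2.47 Å. The forecast of 2.00 Å for N7-C4 is 0.47 Å shorter than the calculated value.

Lengths alone say only so much about what is left of a bond, and bond orders are the next thing to look at. A word on definitions: charges are IAO charges and bond orders are Wiberg bond orders in the IAO basis, at B3LYP-D3(BJ)/def2-SVP. The bond order of C1-C2 at the transition state, 0.20, is larger than that of N7-C4, 0.09. Counted as progress, C1-C2 has made 80% of its change in bond order at the transition state, and N7-C4 has made 91% of its change in bond order. The forecast that C1-C2 would be the longer and the more advanced of the two does not hold. The motion along the imaginary mode is shared out another way: of the stretching of the two breaking bonds in the imaginary mode, C1-C2 makes up 67%. The bonds that stay have shifted as well. Within the three-atom fragment the computed values are a bond order of 1.53 for C1-N3 at the transition state, a bond order of 1.25 for C1-N5 and a bond order of 1.74 for C4-N5. In the departing two-atom piece there is a bond order of 1.89 for N7-C2. As for how the changes are spread over the path, along the path the bonds change in one stage. For the pair of ring bonds, the two breaking bonds have made 86% of their change in bond order on average at the transition state. Regarding where the saddle point sits between the two ends, the blind forecast that the transition state would be late holds: the saddle point is late.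

What remains is the cost in energy. The convention is this: energies are given in electronic energy at ωB97M-V/def2-TZVP//B3LYP-D3(BJ)/def2-SVP in the gas phase, unless something else is named, and a barrier is counted from the minimum at the reactant end of the path. For the step as a whole the computed result is a reaction energy of 75.7 kcal/mol in electronic energy between the minima at the two ends of the path at ωB97M-V/def2-TZVP//B3LYP-D3(BJ)/def2-SVP in the gas phase. Two other functionals were tried on the same geometries. One returns a barrier of 82.1 kcal/mol in electronic energy above the minimum at the reactant end of the path at B3LYP-D3(BJ)/def2-SVP in the gas phase. The second returns a barrier of 82.6 kcal/mol in electronic energy above the minimum at the reactant end of the path at M06-2X/def2-TZVP//B3LYP-D3(BJ)/def2-SVP in the gas phase. The reference functional yields a barrier of 82.9 kcal/mol in electronic energy above the minimum at the reactant end of the path at ωB97M-V/def2-TZVP//B3LYP-D3(BJ)/def2-SVP in the gas phase. Set against that height, the blind forecast of 62.0 kcal/mol for the barrier in electronic energy above the minimum at the reactant end of the path at ωB97M-V/def2-TZVP//B3LYP-D3(BJ)/def2-SVP in the gas phase lies 20.9 kcal/mol under the calculated value.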